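`C/[CH:2]=[CH:6]\[CH2:4][O:8]/[CH:5]=[CH:1]/F`

A: Six atoms carry the whole change, and at the saddle point they form a ring: C1, C5, O8, C4, C6, C2. The starting ether is `C/[CH:2]=[CH:6]\[CH2:4][O:8]/[CH:5]=[CH:1]/F`.

B: Read the chain to me before anything closes.

A: C1 bears the fluorine and is double-bonded to C5. C5 is bonded to O8, and O8 to the methylene C4. C4 is bonded to C6, which is double-bonded to C2, the carbon with the methyl group.

B: Then the two chain ends are C1 and C2. What happens there?

A: C1-C2 forms. Across the ring, O8-C4 breaks. C5-O8 rises to a double bond and C4-C6 rises to a double bond. C1-C5 drops to a single bond, and C6-C2 drops to a single bond. The outcome is the aldehyde `C[C@@H:2]([CH:6]=[CH2:4])[C@H:1](F)[CH:5]=[O:8]`, with a vinyl group on C2.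

B: And the shape of that ring at the saddle point?

A: A chair, in the optimised structure.

B: Both C1 and C2 become stereocentres, then. Now the energy. How high is the barrier, and at which level was the geometry found?

A: A convention comes before any energy: what follows is electronic energy at B3LYP-D3(BJ)/def2-SVP in the gas phase wherever nothing else is named, with each barrier counted from the reactant at its lowest located minimum. The climb to the chair then comes out as a barrier in electronic energy above the reactant at its lowest located minimum at B3LYP-D3(BJ)/def2-SVP in the gas phase that comes to 22.7 kcal/mol.

B: And the other side of the saddle?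

A: The aldehyde arrives with a -20.1 kcal/mol reaction energy in electronic energy between the separate, relaxed molecules of the two sides at B3LYP-D3(BJ)/def2-SVP in the gas phase.

B: That is one level. What do other levels give for the same climb, on the same geometries? Begin with the nearest name.

A: On those geometries the calculation yields a barrier in electronic energy above the reactant at its lowest located minimum at B3LYP/6-31G(d)//B3LYP-D3(BJ)/def2-SVP in the gas phase that comes to 25.1 kcal/mol.

B: How does that compare with the geometry's own level?

A: Set against B3LYP-D3(BJ)/def2-SVP, B3LYP/6-31G(d)//B3LYP-D3(BJ)/def2-SVP raises the barrier, counted from the reactant at its lowest located minimum, by 2.4 kcal/mol, both in electronic energy in the gas phase.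

B: Which level comes next?

A: Next, the computed value is a barrier in electronic energy above the reactant at its lowest located minimum at PBE0-D3(BJ)/def2-SVP//B3LYP-D3(BJ)/def2-SVP in the gas phase that comes to 25.7 kcal/mol. Set against B3LYP-D3(BJ)/def2-SVP, PBE0-D3(BJ)/def2-SVP//B3LYP-D3(BJ)/def2-SVP raises the barrier, counted from the reactant at its lowest located minimum, by 3.0 kcal/mol, both in electronic energy in the gas phase.

B: Another one?

A: Again on the same geometries, the result is a barrier in electronic energy above the reactant at its lowest located minimum at M06-2X/6-31G(d)//B3LYP-D3(BJ)/def2-SVP in the gas phase that comes to 28.7 kcal/mol. Set against B3LYP-D3(BJ)/def2-SVP, M06-2X/6-31G(d)//B3LYP-D3(BJ)/def2-SVP raises the barrier, counted from the reactant at its lowest located minimum, by 6.0 kcal/mol, both in electronic energy in the gas phase.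

B: Two names remain. What are their shifts?

A: Set against B3LYP-D3(BJ)/def2-SVP, ωB97X-D/def2-SVP//B3LYP-D3(BJ)/def2-SVP raises the barrier, counted from the reactant at its lowest located minimum, by 7.0 kcal/mol, both in electronic energy in the gas phase.

B: And the remaining one?

A: Set against B3LYP-D3(BJ)/def2-SVP, ωB97M-V/def2-TZVP//B3LYP-D3(BJ)/def2-SVP raises the barrier, counted from the reactant at its lowest located minimum, by 6.1 kcal/mol, both in electronic energy in the gas phase.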